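`C[C@@H:6](c1ccc([N+](=O)[O-])cc1)[CH2:4][O:3][CH:7]=[O:8]>>C[C:6](c1ccc([N+](=O)[O-])cc1)=[CH2:4].[O:3]=[CH:7][OH:8]`

`C[C@@H:6](c1ccc(F)cc1)[CH2:4][O:3][CH:7]=[O:8]>>C[C:6](c1ccc(F)cc1)=[CH2:4].[O:3]=[CH:7][OH:8]`

Each of the two reactions drawn here, read from left to right, is an ester pyrolysis (syn elimination of an acid from a carboxylic or carbonic ester).

The single change between the two structures lies on the benzene ring: the 4-nitrophenyl member has a nitro group at the ring position opposite C6, and the 4-fluorophenyl member has a fluorine atom there. Everything else is drawn alike. Each starting molecule is a formate ester of a primary alcohol. The ester oxygen O3 is bonded to the methylene carbon C4 and to the formyl carbon C7, and C7 carries the carbonyl oxygen O8. C4 is bonded to C6, a stereocentre that also carries a methyl group and the hydrogen H6. The benzene ring is attached directly to C6, an atom whose bond to H6 breaks. The bond changes are the same in both members. H6-O8 forms, H6-C6 breaks, and C4-O3 breaks. C6-C4 rises to a double bond, O3-C7 rises to a double bond, and C7-O8 drops to a single bond. At the transition state the reacting atoms H6, C6, C4, O3, C7 and O8 form a ring of six atoms. Each reaction gives two products. One is an alkene in which C6 holds the methyl group and the benzene ring and C4 is a terminal methylene. The other is formic acid, with the former H6 now on O8.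

The kind of energy and the level stay the same throughout: electronic energy, at B3LYP-D3(BJ)/def2-SVP; the geometries come from the gas phase for both media; for either member a barrier is the height above the reactant at its lowest located minimum; a gap is called only where it is larger than 1.0 kcal/mol. The 4-nitrophenyl member comes to a barrier of 45.9 kcal/mol in the gas phase, the 4-fluorophenyl member to one of 49.1 kcal/mol; the gap is 3.2 kcal/mol, and the lower barrier is the 4-nitrophenyl member's. In a conductor-like polarizable continuum model of toluene one finds a barrier of 45.9 kcal/mol for the 4-nitrophenyl member and of 49.1 kcal/mol for the 4-fluorophenyl member; between the two lies a gap of 3.2 kcal/mol, the 4-nitrophenyl member being the lower. The change from the gas phase to the conductor-like model of toluene moves the 4-nitrophenyl member's barrier by 0.0 kcal/mol and the 4-fluorophenyl member's by 0.0 kcal/mol: taken as the 4-fluorophenyl member's barrier less the 4-nitrophenyl member's, the gap is +3.2 kcal/mol before the change and after, the same to the tenth. Among 195 counted pairs that 216 reactions of the class form, the same change of medium moves a barrier by 0.4 kcal/mol in the median and a pair's gap by 0.4 kcal/mol, sizes without sign; eight of ten gaps move by 0.8 kcal/mol or less; among the 136 pairs with a called gap in the gas phase the order is the same in the conductor-like model of toluene for 130, the other way round for none and too close to call for 6; the count takes in this pair too. When a further pair of the class is taken up, carry the gap over from the gas phase to the conductor-like model of toluene unchanged and allow 0.8 kcal/mol, which covers eight cases of ten; a barrier by itself moves by 0.4 kcal/mol in the median, no further than a gap (0.4 kcal/mol); the 0.8 kcal/mol comes from the spread of the gaps' moves and says nothing of the error of the continuum model. The gap of this pair moves by 0.0 kcal/mol, which lies within the 0.8 kcal/mol that covers eight cases of ten; the pair's order holds: the 4-nitrophenyl member has the lower barrier in the gas phase and in the conductor-like model of toluene.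

How often such an estimate holds was counted on some computed cases of the class; for further cases it may hold less often.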